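The methoxymethyl member is `COC[NH+:5](COC)[BH3-:9].[CH2:4]=[O:7]>>COC[N:5](COC)[BH2:9].[CH3:4][OH:7]`, and the (methoxycarbonyl)methyl member is `COC(=O)C[NH+:5](CC(=O)OC)[BH3-:9].[CH2:4]=[O:7]>>COC(=O)C[N:5](CC(=O)OC)[BH2:9].[CH3:4][OH:7]`. As drawn, from left to right, either reaction is a transfer of two hydrogens from an amine borane to a carbonyl group.

The single change between the two structures lies on N5, which bears two methoxymethyl groups in the methoxymethyl member and two (methoxycarbonyl)methyl groups in the (methoxycarbonyl)methyl member. Each of these groups is joined to N5 through a methylene carbon; in the methoxymethyl group that carbon carries a methoxy group, and in the (methoxycarbonyl)methyl group it carries a methyl ester. The rest of the drawing is common to the two members. In the amine borane, N5 is bonded to H5 and to B9, and B9 carries three hydrogens, one of them named H9; N5 is drawn with a positive formal charge and B9 with a negative one. The partner is formaldehyde, with its double bond C4-O7. On the nitrogen side, H5-N5 breaks and H5-O7 forms; on the boron side, B9-H9 breaks and H9-C4 forms. C4-O7 drops to a single bond. The varied groups therefore sit directly on a reacting atom, N5, which loses a bond. The products are methanol, with the former H9 on C4 and the former H5 on O7, and a neutral aminoborane in which N5 keeps its two varied groups and B9 keeps two hydrogens.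

Each structure is the one optimised at B3LYP-D3(BJ)/def2-SVP, whatever the level of its energy; either member's barrier starts from the separated molecules; electronic energy and the gas phase hold for every barrier here; a gap is called only where it is larger than 1.0 kcal/mol. At M06-2X/def2-TZVP one finds a barrier of 2.1 kcal/mol for the methoxymethyl member and of 4.3 kcal/mol for the (methoxycarbonyl)methyl member, a gap of 2.2 kcal/mol with the methoxymethyl member as the lower. At ωB97M-V/def2-TZVP, the methoxymethyl member has a barrier of 3.7 kcal/mol and the (methoxycarbonyl)methyl member one of 6.0 kcal/mol, a gap of 2.3 kcal/mol with the methoxymethyl member as the lower. With the change of level the methoxymethyl member's barrier moves by +1.6 kcal/mol and the (methoxycarbonyl)methyl member's by +1.7 kcal/mol; the gap between the two, counted as the (methoxycarbonyl)methyl member's barrier less the methoxymethyl member's, changes from +2.2 kcal/mol to +2.3 kcal/mol, by 0.1 kcal/mol. For the 85 pairs counted in this class, which 88 reactions make up, a gap moves by 0.2 kcal/mol in the median where a barrier moves by 1.9 kcal/mol (sizes alone), and by 0.3 kcal/mol or less in eight pairs of ten; the order that is called at M06-2X/def2-TZVP, in 49 pairs, stands at ωB97M-V/def2-TZVP in 48, is turned round in none and is too close to call in 1; this pair is one of those counted. If a further pair of this class is in question, take the gap at M06-2X/def2-TZVP as the estimate of the gap at ωB97M-V/def2-TZVP, usually to within 0.3 kcal/mol; a barrier by itself moves by 1.9 kcal/mol in the median, at least twice as far as a gap (0.2 kcal/mol); these numbers leave aside how near either level comes to the truth. Here the gap moves by 0.1 kcal/mol and so lies within the 0.3 kcal/mol that eight of ten keep; the pair's order holds: the methoxymethyl member has the lower barrier at M06-2X/def2-TZVP and at ωB97M-V/def2-TZVP.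

How often such an estimate holds was counted on some computed cases of the class; for further cases it may hold less often.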